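Let us write down what has to change in `Br[C:9]#[N+:2][O-:8].C[C:4](c1cccc(Cl)c1)=[CH2:3]>>C[C@:4]1(c2cccc(Cl)c2)[C:9](Br)=[N:2][O:8][CH2:3]1`. Two bonds have to be made, C9-C4 and O8-C3, and the drawing shows none that breaks outright. C4-C3 drops to a single bond in the same step, and C9-N2 goes from the triple bond of the drawing to a double bond. The step drawn here, read from left to right, is a 1,3-dipolar cycloaddition of a nitrile oxide to an alkene.

Let us read the partners off the board. C9 carries the bromine and keeps it. C4 carries a methyl group and the chlorophenyl ring, and C3 is the methylene end. The formal charges on N2 and O8 are gone in the product, whose ring has five atoms: C4, C9, N2, O8 and C3.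

The saddle point and the minima on both sides were optimised at B3LYP-D3(BJ)/def2-SVP, and every other level we discuss is a single point on those geometries. At the saddle point, the reacting atoms form a ring of five atoms. Two questions stand open for us. How high is this saddle point? And how far does that number differ from one level to the next?

We need a convention before we write any energies: unless the sentence names something else, read every energy as electronic energy at B3LYP-D3(BJ)/def2-SVP in the gas phase and every barrier as measured from the separated molecules. Our starting entry is a barrier that comes to 5.7 kcal/mol above the separated molecules, in electronic energy at B3LYP-D3(BJ)/def2-SVP in the gas phase. Beneath it we write a barrier that comes to 15.3 kcal/mol above the separated molecules, in electronic energy at B3LYP/def2-SVP//B3LYP-D3(BJ)/def2-SVP in the gas phase. The next entry on the board is a barrier that comes to 6.5 kcal/mol above the separated molecules, in electronic energy at PBE0-D3(BJ)/def2-SVP//B3LYP-D3(BJ)/def2-SVP in the gas phase. Keeping that name and changing the basis set, we have a barrier that comes to 8.5 kcal/mol above the separated molecules, in electronic energy at PBE0-D3(BJ)/def2-TZVP//B3LYP-D3(BJ)/def2-SVP in the gas phase. The remaining level brings a barrier that comes to 14.2 kcal/mol above the separated molecules, in electronic energy at M06-2X/def2-TZVP//B3LYP-D3(BJ)/def2-SVP in the gas phase.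

Now we turn to the far end of the path, the product against the two starting molecules. We open this column with a reaction energy that comes to -47.4 kcal/mol between the separate, relaxed molecules of the two sides, in electronic energy at B3LYP-D3(BJ)/def2-SVP in the gas phase. Under it stands a reaction energy that comes to -38.5 kcal/mol between the separate, relaxed molecules of the two sides, in electronic energy at B3LYP/def2-SVP//B3LYP-D3(BJ)/def2-SVP in the gas phase. The third line carries a reaction energy that comes to -53.7 kcal/mol between the separate, relaxed molecules of the two sides, in electronic energy at PBE0-D3(BJ)/def2-SVP//B3LYP-D3(BJ)/def2-SVP in the gas phase. The fourth line carries a reaction energy that comes to -51.4 kcal/mol between the separate, relaxed molecules of the two sides, in electronic energy at PBE0-D3(BJ)/def2-TZVP//B3LYP-D3(BJ)/def2-SVP in the gas phase. Closing the column, we write a reaction energy that comes to -50.7 kcal/mol between the separate, relaxed molecules of the two sides, in electronic energy at M06-2X/def2-TZVP//B3LYP-D3(BJ)/def2-SVP in the gas phase.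

Back at the saddle point, we take the barrier column again and set each level against the geometry's own, in the same order as before. For the first comparison, set against B3LYP-D3(BJ)/def2-SVP, B3LYP/def2-SVP//B3LYP-D3(BJ)/def2-SVP raises the barrier, counted from the separated molecules, by 9.6 kcal/mol; both barriers are in electronic energy in the gas phase. On the next line, set against B3LYP-D3(BJ)/def2-SVP, PBE0-D3(BJ)/def2-SVP//B3LYP-D3(BJ)/def2-SVP moves the barrier, counted from the separated molecules, by 0.8 kcal/mol: the two values count as about the same; both barriers are in electronic energy in the gas phase. With the other basis set, set against B3LYP-D3(BJ)/def2-SVP, PBE0-D3(BJ)/def2-TZVP//B3LYP-D3(BJ)/def2-SVP raises the barrier, counted from the separated molecules, by 2.8 kcal/mol; both barriers are in electronic energy in the gas phase. And for the remaining level, set against B3LYP-D3(BJ)/def2-SVP, M06-2X/def2-TZVP//B3LYP-D3(BJ)/def2-SVP raises the barrier, counted from the separated molecules, by 8.5 kcal/mol; both barriers are in electronic energy in the gas phase.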